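You start from what the drawing gives you, the groups on and next to the reacting atoms: `[H]/N=[C-:3]/[N+:1](=[N:5]/[H])[C:8](=C)C>>[H]/N=[C:3]([C:8](=C)C)/[N:1]=[N:5]/[H]`. The steps of one class all share one pattern of changing bonds between the same elements; in this step a carbon-carbon bond forms and a carbon-nitrogen bond breaks; the members are steps that start from one molecule, taken from a public data set and computed anew. The sorting looks at the changing bonds and at which of them share an atom, at nothing beyond in the molecule; the members hold up to 10 non-hydrogen atoms. What do you see on the left? Two formal charges on neighbouring atoms. C3 carries the minus charge; it has a double bond to a nitrogen bearing one hydrogen, and a single bond to N1. N1 carries the plus charge and has three neighbours: C3, N5 and C8. N5 is joined to N1 by a double bond and bears one hydrogen. And C8? It is an alkene carbon: a methyl group sits on it, a double bond joins it to a methylene end, and its third bond goes to N1. Which bonds change? C8-N1 breaks and C3-C8 forms, so the isopropenyl group passes from N1 to the neighbouring atom C3. What is new on the right? C3 now bears the isopropenyl group, through C8, beside its nitrogen and N1; N1 has only C3 and N5 as neighbours, and the two formal charges are gone. Both barriers are electronic energies in the gas phase, counted from the minimum at the reactant end of the path, on geometries from B3LYP-D3(BJ)/def2-SVP. At B3LYP/def2-SVP this step's barrier is 25.5 kcal/mol, at B3LYP-D3(BJ)/def2-SVP 25.6 kcal/mol: a move by +0.1 kcal/mol. Its class, 155 steps computed alike, has a median of +0.3 kcal/mol for that change, with eight of ten from -0.3 kcal/mol to +0.8 kcal/mol: this step lies inside that span. A small median move, +0.3 kcal/mol: what counts on a next step of this class computed alike is the allowance, 0.6 kcal/mol around the barrier at B3LYP/def2-SVP with the median added: it held in eight of ten or more of these steps. This step itself: 25.5 kcal/mol at B3LYP/def2-SVP against 25.6 kcal/mol at B3LYP-D3(BJ)/def2-SVP, 0.1 kcal/mol apart; with the median added 25.8 kcal/mol, 0.2 kcal/mol apart: within the allowance; here the barrier at B3LYP/def2-SVP taken as it is lies nearer than the sum. This step is itself among the 155 steps counted.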